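`FC(F)(F)[C:2]1=[C:1](c2ccco2)[C@H:5]2CC[C@@H:7]1[C:3]2=[O:4]`

A trifluoromethyl group sits on C2 and a furan ring, attached through the carbon next to its oxygen, sits on C1 in the reaction `FC(F)(F)[C:2]1=[C:1](c2ccco2)[C@H:5]2CC[C@@H:7]1[C:3]2=[O:4]>>[O+:4]#[C-:3].FC(F)(F)[C:2]1=[CH:7]CC[CH:5]=[C:1]1c1ccco1`. C1 and C2 are the two carbons of the double bond of the reactant, a ketone with its carbonyl group in a ring. C1 is bonded to C5 and C2 is bonded to C7, and each of C5 and C7 bears one hydrogen. Both C5 and C7 are also bonded to the ketone carbon C3, which carries O4, and a chain of two methylene groups joins C5 to C7. In the reaction, C5-C3 breaks and C7-C3 breaks, and C3 departs with O4: the double bond C3-O4 of the ketone becomes the triple bond of carbon monoxide. In the same step, C5-C1 rises to a double bond and C2-C7 rises to a double bond, while C1-C2 drops to a single bond. The new double bonds leave C5 and C7 as alkene carbons that each bear one hydrogen. The organic product is a diene with a ring of six carbons.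

For this reaction's class there is a card (a summary in numbers, counted over reactions of one class), made from 33 reactions that we computed ourselves; as drawn, each is a cheletropic loss of carbon monoxide from a cyclic ketone to a diene; without exception they start from a 7-norbornenone with groups on both carbons of the double bond; in all they have 15 to 19 non-hydrogen atoms. The setting: electronic energy, ωB97M-V/def2-TZVP//B3LYP-D3(BJ)/def2-SVP, the gas phase; a barrier is measured from the minimum at the reactant end of the path. On the card the middle eight tenths of the barriers run from 35.6 kcal/mol to 39.3 kcal/mol, around a median of 38.1 kcal/mol. On its own members, one left out at a time, the card's estimate errs by 1.2 kcal/mol on the mean and stays within two kcal/mol for 82% of them. Estimated from the other members alone, this reaction's barrier is 38.1 kcal/mol. This reaction's calculated barrier is 39.3 kcal/mol. Held against the range that eight in ten of the card's barriers fill, this barrier lies at its upper edge, within 0.1 kcal/mol of that end. At 1.2 kcal/mol too low, the estimate's miss is about as large as the card's mean error of 1.2 kcal/mol. Of the two breaking bonds the card counts, in each reaction, the shorter and the longer; at the saddle point, the card has the shorter breaking bond (C5-C3 here) between 1.96 Å and 2.10 Å in eight of ten reactions and estimates 2.05 Å; calculated: 2.10 Å; the card has the longer breaking bond (C7-C3 here) between 2.11 Å and 2.27 Å in eight of ten reactions and estimates 2.16 Å; calculated: 2.14 Å.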